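`CC(=O)OCC[C@@:8]1([Cl:6])[N:3]=[N:5]1`

What sits on and next to the carbon that reacts? C8 carries the chlorine Cl6 and a side chain, and it is bonded to both N3 and N5. The side chain starts with two methylene groups and ends in an ester group: the second methylene group is bonded to the ester oxygen, and the carbonyl carbon of the ester bears a methyl group. The reaction as drawn is `CC(=O)OCC[C@@:8]1([Cl:6])[N:3]=[N:5]1>>CC(=O)OCC[C:8][Cl:6].[N:3]#[N:5]`.

The step drawn here, read from left to right, is a loss of dinitrogen from a diazirine to a carbene.

What does the starting molecule look like around its ring? The ring of `CC(=O)OCC[C:8]1([Cl:6])[N:3]=[N:5]1` has three atoms, one carbon and two nitrogens. C8 has four bonds: one each to N3, N5, Cl6 and the side chain. N3 and N5 are joined by a double bond, and each has a single bond to C8. Neither nitrogen bears a hydrogen or any other group, and neither side of the reaction as drawn shows a formal charge.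

Which bonds change? C8-N3 breaks. C8-N5 breaks in the same step, and the ring is gone. N3-N5 rises from a double bond to a triple bond.

Which parts are drawn the same on both sides? The ester group and the two methylene groups appear unchanged, and the side chain stays bonded to C8. C8-Cl6 is drawn as a single bond on both sides.

What is new in the products? There are two molecules. In `[N:3]#[N:5]`, N3 and N5 bear each other alone. In the carbene `CC(=O)OCC[C:8][Cl:6]`, C8 now bears two groups, Cl6 and the side chain.

Both barriers count from the reactant at its lowest located minimum, at B3LYP-D3(BJ)/def2-SVP in the gas phase, with geometries and harmonic frequencies of that level; in this class one molecule passes through the saddle point. The energy that vibrations keep at absolute zero, the zero-point energy, differs between starting point and saddle point: that difference is added. 35.1 kcal/mol in electronic energy, 32.6 kcal/mol with zero-point energy: a correction of -2.5 kcal/mol. In the 53 reactions counted for this class the median correction is -2.0 kcal/mol, four in five from -2.4 kcal/mol to -1.7 kcal/mol. For a further reaction of the class: its electronic barrier less 2.0 kcal/mol, margin 0.4 kcal/mol: enough in at least four of five counted reactions. Here: 33.1 kcal/mol with the median correction, 32.6 kcal/mol by the calculation: 0.5 kcal/mol apart, outside the margin.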